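The question is how high the barrier of the step `CO/[CH:6]=[CH:4]/COC/[CH:2]=[C:5](\F)[CH:1]=[CH2:8]>>CO[C@@H:6]1[CH2:8][CH:1]=[C:5](F)[C@@H:2]2COC[C@H:4]21` lies, how long its two forming bonds are at the transition state, and where that transition state stands along the path.

The forecaster reasoned that the methoxy group on C6 should polarise the enol ether double bond and make C4 its nucleophilic end. As drawn, from left to right, this step is an intramolecular Diels-Alder reaction. The drawn structures show C8, C1, C5 and C2 as the diene with fluorine on C5, and C6 and C4 as the dienophile. A chain of methylene, ether oxygen and methylene links C2 to C4. C8-C6 and C2-C4 form, while C1-C5 rises to a double bond and C8-C1, C5-C2 and C6-C4 each drop to a single bond.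

The forecaster thought that the fluorine should slightly lower the acceptor orbital of the diene and leave C2 and C8 as its electrophilic ends. Because C4 would be both the nucleophilic carbon and the tethered carbon, the forecaster expected C2-C4 to run considerably ahead of C8-C6. The forecaster reasoned that the short tether should press the two fragments together at the C2-C4 end. Both forming bonds should lie at typical distances for a concerted closure, with the tethered C2-C4 the shorter and C8-C6 the longer. The forecaster judged that the barrier should reflect a moderately activated dienophile, a weakly deactivated diene and the cost of a trans ring fusion. The forecaster concluded that the transition state should lie at a central position along the path.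

The calculation locates a saddle point with a single imaginary frequency of 519i cm-1, and the path has a single stage. Turning to the forming bonds, the optimised structure has a C8-C6 distance of 2.29 Å at the transition state. The forecast of 2.50 Å for C8-C6 was 0.21 Å too long. At the tethered end the same structure has a C2-C4 distance of 2.14 Å. The forecast of 2.15 Å for C2-C4 was 0.01 Å too long, which counts as a hit. The product end of the path shows a C8-C6 distance of 1.55 Å at the product end of the path and a C2-C4 distance of 1.53 Å.

The height of the climb comes next. Energies are given in free energy (harmonic, 1 M) at ωB97M-V/def2-TZVP//B3LYP-D3(BJ)/def2-SVP in the gas phase and a barrier is counted from the reactant at its lowest located minimum, unless something else is named. With the saddle point and the minima on both sides kept as optimised at B3LYP-D3(BJ)/def2-SVP, the barrier in free energy (harmonic, 1 M) above the reactant at its lowest located minimum in the gas phase comes to 33.0 kcal/mol at B3LYP-D3(BJ)/def2-SVP, 39.4 kcal/mol at B3LYP/6-31G(d), 36.5 kcal/mol at M06-2X/6-311+G(d,p), 30.2 kcal/mol at PBE0-D3(BJ)/def2-SVP and 37.7 kcal/mol at ωB97M-V/def2-TZVP. The blind forecast of 28.0 kcal/mol for the barrier in free energy (harmonic, 1 M) above the reactant at its lowest located minimum at ωB97M-V/def2-TZVP//B3LYP-D3(BJ)/def2-SVP in the gas phase was 9.7 kcal/mol too low. Across the whole step the calculation gives a reaction energy of -27.1 kcal/mol in free energy (harmonic, 1 M) between the reactant and the product, each at its lowest located minimum at ωB97M-V/def2-TZVP//B3LYP-D3(BJ)/def2-SVP in the gas phase.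

How far have the forming bonds come at the saddle point? The bond orders are of Wiberg's kind, in the IAO basis and the charges are IAO charges, at B3LYP-D3(BJ)/def2-SVP. The structure shows a C8-C6 bond order of 0.35 at the transition state and a C2-C4 bond order of 0.39. Three further bonds stand at a C8-C1 bond order of 1.51, a C5-C2 bond order of 1.40 and a C6-C4 bond order of 1.41. A fourth bond shows a C1-C5 bond order of 1.35. C8-C6 has covered 36% of the way to its product bond order, and C2-C4 has covered 40% of the way to its product bond order. The two forming bonds have made 38% of their change in bond order on average, and the pair shows a synchronicity of 0.94 at the transition state. C8-C6 makes up 58% of the stretching of the two forming bonds in the imaginary mode, and C2-C4 makes up 42% of the stretching of the two forming bonds in the imaginary mode. On where the saddle point lies along the path, the blind forecast that the transition state would be central does not hold: the saddle point is early.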